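How much do two kinds of calculation differ on the barrier of a step like this one?

Let us begin with the groups that sit at the reacting atoms, in the reaction as drawn: `COC(=O)C[C:9]#[N+:8][S-:3].c1coc([CH:1]=[CH2:2])n1>>COC(=O)C[C:9]1=[N:8][S:3][CH2:2][C@H:1]1c1ncco1`.

The step drawn here, read from left to right, is a 1,3-dipolar cycloaddition of a nitrile sulfide to an alkene.

Take the left-hand molecule, `COC(=O)C[C:9]#[N+:8][S-:3]`. Its three reacting atoms lie in a row: C9, N8, S3. C9 is joined to N8 by a triple bond. N8 carries the formal positive charge, and S3, at the end of the chain, carries the formal negative charge and bears no other group. C9 carries a methylene group, and that methylene group carries the methyl ester, with one atom between C9 and the carbonyl carbon of the ester.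

The partner, `[CH2:2]=[CH:1]c1ncco1`, is an alkene with an oxazole ring on one end. C1 is the alkene carbon that bears this ring, and it holds one hydrogen. Its link to the ring runs to the ring carbon that stands between the ring oxygen and the ring nitrogen. C2 is the terminal methylene end, with two hydrogens and no other group.

Now the bonds. C9 of the first molecule meets C1 of the alkene, and the new bond C9-C1 forms. At the other end S3 meets C2, and the new bond S3-C2 forms. C9-N8 drops from a triple to a double bond, and C1-C2 drops to a single bond.

The product, `COC(=O)C[C:9]1=[N:8][S:3][CH2:2][C@H:1]1c1ncco1`, holds a new five-membered ring of C9, N8, S3, C2 and C1, and the formal charges are gone. C1 is now a stereocentre bearing its hydrogen and the oxazole ring, and C2 is a ring methylene bonded to S3.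

Counted from the complex of the two partners: electronic energies, gas phase, geometries from B3LYP-D3(BJ)/def2-SVP throughout.

From the separated molecules this step's barrier at M06-2X/def2-TZVP reads 4.4 kcal/mol; they first bind to a complex 8.8 kcal/mol below them, and from that complex the barriers here are counted.

This step's barrier is 13.2 kcal/mol at M06-2X/def2-TZVP and 12.2 kcal/mol at ωB97M-V/def2-TZVP: it moves by -1.0 kcal/mol.

Of its class 667 steps are computed alike: for them that move has a median of -0.9 kcal/mol, and eight of ten lie between -1.5 kcal/mol and -0.3 kcal/mol: this step lies inside that span.

For a next step of this class computed alike: add the class's median to the barrier at M06-2X/def2-TZVP and allow for 0.6 kcal/mol: in eight of ten or more of these steps the sum lay that near the barrier at ωB97M-V/def2-TZVP.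

For this step too the sum came within the allowance: 12.3 kcal/mol, 0.1 kcal/mol from its barrier at ωB97M-V/def2-TZVP; with nothing added the two barriers lie 1.0 kcal/mol apart; this step is one of the 667 steps counted.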